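The reactant `C[C:7]1(C)[C:6](C(=O)C(F)(F)F)=[CH:5][CH2:2][S:8]1(=O)=O` is a five-membered ring of four carbons and one sulfur. The sulfur, S8, carries two oxygens and is bonded to two ring carbons, C7 and C2. C7 bears two methyl groups and has no hydrogen; C2 is a methylene carbon. Next to C7 stands C6, which bears a ketone carbonyl whose other substituent is a trifluoromethyl group. C6 is double-bonded to C5, a carbon with one hydrogen, and C5 closes the ring through its bond to C2.

The step as drawn, with the atoms labelled, is `C[C:7]1(C)[C:6](C(=O)C(F)(F)F)=[CH:5][CH2:2][S:8]1(=O)=O>>C[C:7](C)=[C:6](C(=O)C(F)(F)F)[CH:5]=[CH2:2].O=[S:8]=O`. The step drawn here, read from left to right, is a cheletropic loss of sulfur dioxide from a 3-sulfolene to a diene. Two bonds break, C7-S8 and C2-S8, and S8 departs with both of its oxygens. In the drawn structures the remaining bonding shifts within the carbon chain: C7-C6 rises to a double bond, C5-C2 rises to a double bond, and C6-C5 drops to a single bond. The four carbons C7, C6, C5 and C2 remain linked as an open chain, with the ketone group still on C6 and the two methyl groups still on C7.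

The drawing leaves open how high the barrier is, where on the path the transition state lies, and how the energies of the two ends compare. The bond orders are of Wiberg's kind, in the IAO basis and the charges are IAO charges. The quantities to follow are the two lengths at the sulfur, their bond orders and the energy. Unless something else is named, barriers are counted from the minimum at the reactant end of the path and given in electronic energy, in the gas phase, at B3LYP-D3(BJ)/def2-SVP.

The atoms to watch on the way are S8 and its two carbon neighbours, C7 and C2: 2% into the stretch of the path in which the bonds change, the electronic energy at B3LYP-D3(BJ)/def2-SVP in the gas phase stands at 7.8 kcal/mol above the minimum at the reactant end of the path; C7-S8 is 1.93 Å long (bond order 0.65), C2-S8 is 1.87 Å long (0.71). Where does the transition state lie? The transition state lies at 48% of the stretch of the path in which the bonds change. How high is the climb to it? The calculation finds a barrier that comes to 23.8 kcal/mol in electronic energy above the minimum at the reactant end of the path at B3LYP-D3(BJ)/def2-SVP in the gas phase. Beside it stands a barrier that comes to 37.8 kcal/mol in electronic energy above the minimum at the reactant end of the path at ωB97M-V/def2-TZVP//B3LYP-D3(BJ)/def2-SVP in the gas phase. How far have the two breaking bonds changed at that saddle point? At the transition state the two breaking bonds stand, on average, at 60% of their change in bond order; under 40% counts as early and over 60% as late, so it is central; the per cent of the stretch measures something else, the place on the way. The path runs in one stage.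

The same three atoms, S8, C7 and C2, are the ones to look at again: 75% into the stretch of the path in which the bonds change, the electronic energy at B3LYP-D3(BJ)/def2-SVP in the gas phase stands at 19.6 kcal/mol above the minimum at the reactant end of the path; C7-S8 is 2.64 Å long (bond order 0.11), C2-S8 is 2.72 Å long (0.10). From the point at 75% of that stretch the energy has 16.6 kcal/mol yet to fall to the minimum at the product end of the path. The step carries a reaction energy of 3.0 kcal/mol in electronic energy between the minima at the two ends of the path at B3LYP-D3(BJ)/def2-SVP in the gas phase. B3LYP-D3(BJ)/def2-SVP puts this step's reaction energy too low: on the same geometries ωB97M-V/def2-TZVP gives +14.8 kcal/mol.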